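`CC(C)(C)[C:9](=O)[C:6]#[N:7]`

Notes to self on the acyl cyanide pair. What stays the same in both reactions: a carbonyl carbon, C9, carries a cyano group through C6, and that group turns round until it hangs on C9 through N7. C9-N7 forms, C9-C6 breaks, and the product is drawn with a formal plus on N7 and a formal minus on C6. At the transition state the reacting atoms C9, C6 and N7 make a ring of three atoms.

What changes is the other group on C9. The tert-butyl member is `CC(C)(C)[C:9](=O)[C:6]#[N:7]>>CC(C)(C)[C:9](=O)[N+:7]#[C-:6]`, and the prop-1-ynyl member is `CC#C[C:9](=O)[C:6]#[N:7]>>CC#C[C:9](=O)[N+:7]#[C-:6]`. The varied group sits directly on C9, the atom that takes part in both the new bond and the broken one.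

Open questions for later me: How high is each barrier? How long are the two bonds to C9 at each saddle point? What charge sits on each of the three ring atoms? Where does each step end?

Convention for the energies: the level is ωB97M-V/def2-TZVP//B3LYP-D3(BJ)/def2-SVP in the gas phase and the energies are given in electronic energy, unless something else is named; a barrier is counted from the minimum at the reactant end of the path. For the two barriers, from the tert-butyl member to the prop-1-ynyl member the barrier in electronic energy above the minimum at the reactant end of the path at ωB97M-V/def2-TZVP//B3LYP-D3(BJ)/def2-SVP in the gas phase goes up by 2.6 kcal/mol, from 39.8 kcal/mol to 42.4 kcal/mol.

Now the transition states, bond by bond. C9-C6 is the bond that breaks. In the optimised structures C9-C6 at the transition state of the prop-1-ynyl member, 1.88 Å, is shorter than that bond at the transition state of the tert-butyl member, 1.95 Å. Then the bond that forms: C9-N7 at the transition state of the tert-butyl member, 1.94 Å, is longer than that bond at the transition state of the prop-1-ynyl member, 1.89 Å. On the position along the path, the transition state is central in both members.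

Charges next, with the definition up front: by bond order is meant the Wiberg bond order in the IAO basis, by charge the IAO charge, at B3LYP-D3(BJ)/def2-SVP. Starting at the substituted atom, the calculation finds that the charge on C9 at the transition state of the tert-butyl member, 0.48 e, and that at the transition state of the prop-1-ynyl member, 0.46 e, are about the same. For the migrating group, carbon end and then nitrogen end, the charge on C6 at the transition state of the tert-butyl member, -0.12 e, is more negative than that at the transition state of the prop-1-ynyl member, -0.08 e, and the charge on N7 at the transition state of the prop-1-ynyl member, -0.23 e, is more positive than that at the transition state of the tert-butyl member, -0.26 e.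

As for the end points of the step, the reaction energy in electronic energy between the minima at the two ends of the path at ωB97M-V/def2-TZVP//B3LYP-D3(BJ)/def2-SVP in the gas phase for the tert-butyl member, 11.1 kcal/mol, and that for the prop-1-ynyl member, 11.5 kcal/mol, are about the same.

For a check at the level of the geometries, the tert-butyl member has a barrier of 44.9 kcal/mol in electronic energy above the minimum at the reactant end of the path at B3LYP-D3(BJ)/def2-SVP in the gas phase for the tert-butyl member. The prop-1-ynyl member has a barrier of 47.0 kcal/mol in electronic energy above the minimum at the reactant end of the path at B3LYP-D3(BJ)/def2-SVP in the gas phase for the prop-1-ynyl member.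

Which C9-C6 distance at the transition state goes with which barrier?

In this pair the lower barrier in electronic energy above the minimum at the reactant end of the path at ωB97M-V/def2-TZVP//B3LYP-D3(BJ)/def2-SVP in the gas phase goes with the longer C9-C6 distance at the transition state.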